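On seeing `C[C:7](C)(C[C-:8]=[NH2+:3])[C:4](=O)O`, the forecaster thought of the formally negative C8 as a potent nucleophile. The drawn structures say what has to happen on the way to `C[C:7]1(C)C[C:8]1([C:4](=O)O)[NH2:3]`. C8-C7 forms and closes a ring of three carbon atoms. C8-C4 forms. C7-C4 breaks. The carboxyl carbon C4 therefore moves from the quaternary carbon C7, which bears two methyl groups, to its neighbour but one, C8, which bears the nitrogen N3.

What did the forecaster make of that? The forecaster pictured a bridging arrangement in which C4 would be partly bonded to both C7 and C8. It reasoned that the carboxyl group should migrate reasonably well, since its carbonyl could take up electron density from the incoming carbon while the bond to C7 loosens. Against this, the forecaster argued that a three-centre migration at a carbon with two methyl groups would cost energy of its own. The forecaster assumed that the loss of the formal charges would release much energy. The forecaster concluded that the barrier should lie between these two pulls. For the geometry, the breaking bond was expected to be clearly stretched but still intact. The forming bond to C4 was expected to be the longer of the two, since the forecaster thought that bond making would trail. The forecaster inferred from these lengths that the transition state would be central.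

What has to be known to test this? To begin with, the distances among the three reacting atoms. The calculation gives 2.07 Å for C8-C7 and 1.78 Å for C8-C4 and 1.66 Å for C7-C4 at the transition state. For scale, the same calculation has C7-C4 measuring 1.53 Å at the reactant end of the path, and it has C8-C4 measuring 1.50 Å at the product end of the path.

Distances alone do not tell how far a bond has changed. What is the yardstick? Here by bond order is meant the Wiberg bond order in the IAO basis, by charge the IAO charge, at B3LYP-D3(BJ)/def2-SVP. On that yardstick, C8-C4 has made 62% of its change in bond order at the transition state, whereas C7-C4 has made 19% of its change in bond order. By this measure, the forecaster's guess that bond making to C4 would trail does not hold. For the ring-closing bond, C8-C7 has made 17% of its change in bond order. Across the set, the three forming and breaking bonds have made 33% of their change in bond order on average. And does all this happen in separate phases? The calculation finds that along the path the bonds change in one stage.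

What happens to the charge on the carbon that was drawn negative? The calculation assigns a charge of -0.15 e on C8 at the reactant end of the path, and then a charge of 0.08 e on C8 at the transition state.

How high is the climb? The convention comes beforehand: energies are given in electronic energy at ωB97M-V/def2-TZVP//B3LYP-D3(BJ)/def2-SVP in the gas phase, unless something else is named, and a barrier is counted from the minimum at the reactant end of the path. The calculation gives a barrier of 23.4 kcal/mol in electronic energy above the minimum at the reactant end of the path at ωB97M-V/def2-TZVP//B3LYP-D3(BJ)/def2-SVP in the gas phase. For the whole step it gives a reaction energy of -22.7 kcal/mol in electronic energy between the minima at the two ends of the path at ωB97M-V/def2-TZVP//B3LYP-D3(BJ)/def2-SVP in the gas phase.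

Now the items one by one. On the height of the climb: the blind forecast of 28.0 kcal/mol for the barrier in electronic energy above the minimum at the reactant end of the path at ωB97M-V/def2-TZVP//B3LYP-D3(BJ)/def2-SVP in the gas phase came out 4.6 kcal/mol too high. On the bond from C8 to the carboxyl carbon: the blind forecast of 2.15 Å for C8-C4 at the transition state came out 0.37 Å too long. On the bond that C4 leaves: the forecast of 1.85 Å for C7-C4 came out 0.19 Å too long. On the place of the saddle point along the path: the blind forecast that the transition state would be central does not hold: the transition state is early.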